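Look at the two reactants side by side before you think about any energy. The first is `C/[CH:8]=[N:1]\C(O)NC`, the second `[H]/N=C(/[N:1]=[CH:8]\C)OC`. Both hold the same imine unit: N1 is double-bonded to C8, and C8 bears a methyl group and the hydrogen H8. What changes in the step? The labelled reaction of the hydroxy(methylamino)methyl member says it: `CNC(O)/[N:1]=[CH:8]\C>>CNC(O)/[NH+:1]=[C-:8]\C`. C8-H8 breaks and N1-H8 forms, and the product is drawn with a formal positive charge on N1 and a formal negative charge on C8. The imino(methoxy)methyl member does likewise: `[H]/N=C(OC)/[N:1]=[CH:8]\C>>[H]/N=C(OC)/[NH+:1]=[C-:8]\C`.

Where does the one difference sit? On N1, an atom that receives a new bond. In one member the carbon attached to N1 is saturated and carries a hydroxyl group and a methylamino group. In the other that carbon is trigonal, with an imino group and a methoxy group on it.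

What would you make of that from the drawings alone? The forecaster reasoned that the barrier would depend on how available the lone pair on N1 is and on how the group on N1 would tolerate positive charge there. It thought that the saturated group would leave the lone pair localised and ready for H8. For the trigonal group the forecaster argued that the lone pair would be shared with the neighbouring unsaturated unit, and that binding H8 would take it out of that sharing. The forecaster therefore expected the hydroxy(methylamino)methyl member to have the lower barrier, with a moderate gap.

A word on conventions: energies are given in electronic energy at B3LYP-D3/TZVP in the gas phase, unless something else is named, and a barrier is counted from the reactant as the data set optimised it on its own. The energies are the RGD1 data set's own, at B3LYP-D3/TZVP; the set assigned each saddle point to its reaction with a trained classifier and reports no path followed from any of them at a DFT level; bond orders and charges are ours, at B3LYP-D3(BJ)/def2-SVP on the data set's geometries. On which member comes out below, the blind forecast that the hydroxy(methylamino)methyl member would have the lower barrier holds: the barrier in electronic energy at B3LYP-D3/TZVP in the gas phase (above the reactant as the data set optimised it on its own) for the imino(methoxy)methyl member, 87.8 kcal/mol, is higher than that for the hydroxy(methylamino)methyl member, 79.9 kcal/mol. And the size of the difference? The blind forecast of 3.0 kcal/mol for the gap by which the hydroxy(methylamino)methyl member would lie below the other, both barriers taken in electronic energy at B3LYP-D3/TZVP in the gas phase (above the reactant as the data set optimised it on its own), came out 4.9 kcal/mol too small. Set against each other, the barrier in electronic energy at B3LYP-D3/TZVP in the gas phase (above the reactant as the data set optimised it on its own) of the hydroxy(methylamino)methyl member lies 7.9 kcal/mol below that of the imino(methoxy)methyl member.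

Now turn to the two saddle points. You need to know what the charges mean: bond orders are Wiberg bond orders in the IAO basis and charges are IAO charges, at B3LYP-D3(BJ)/def2-SVP on the data set's geometries. The changed group stands on N1. Ask about N1-H8, then about C8-H8, then about the atoms themselves: the two members are about the same in the N1-H8 distance, the C8-H8 distance, the charge on H8 and the charge on N1, all at the transition state. On the place of each saddle point between its two sides, the transition state is central in both members. What about C8, the atom that gives up H8? The calculation finds a charge of -0.12 e on C8 at the transition state of the hydroxy(methylamino)methyl member and a charge of -0.10 e on C8 at the transition state of the imino(methoxy)methyl member. That leaves the product side: the reaction energy in electronic energy at B3LYP-D3/TZVP in the gas phase (between the molecules of the two sides, each as the data set optimised it on its own) for the imino(methoxy)methyl member, 39.6 kcal/mol, is higher than that for the hydroxy(methylamino)methyl member, 36.6 kcal/mol.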